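`CCC[CH2:3][C@H:7](C)[O:4][C:6](SC)=[S:9]`

Bonds that have to be made and broken here are H3-S9, H3-C3 and C7-O4, with their heavy atoms labelled in `CCC[CH2:3][C@H:7](C)[O:4][C:6](SC)=[S:9]>>CCC/[CH:3]=[CH:7]/C.CS[C:6](=[O:4])[SH:9]`.

The step drawn here, read from left to right, is a Chugaev elimination.

On the left stands one molecule, `CCC[CH2:3][C@H:7](C)[O:4][C:6](=[S:9])SC`, a methyl xanthate ester: O4 links C7 of a six-carbon chain to the thiocarbonyl carbon C6, which also carries a methylthio group and the double-bonded sulfur S9. C7 is a drawn stereocentre bearing a methyl group, O4, its own hydrogen and C3. C3 is a methylene carbon carrying H3 and a propyl chain. On the right stand two molecules. One is the alkene `C/[CH:7]=[CH:3]/CCC`, drawn trans across C3 and C7, with the propyl chain on C3 and the methyl group on C7. The other is `CS[C:6](=[O:4])[SH:9]`, a dithiocarbonate: C6 carries O4 as its carbonyl oxygen, the methylthio group and the thiol sulfur S9. New on the product side is H3-S9; gone are H3-C3 and C7-O4, with H3 passing from C3 to S9. C3-C7 rises to a double bond, O4-C6 rises to a double bond, and C6-S9 drops to a single bond. The reacting atoms H3, C3, C7, O4, C6 and S9 form a ring of six atoms at the transition state.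

The geometries come from B3LYP-D3(BJ)/def2-SVP and stay the same at both levels; a reaction energy is the difference between the separate, relaxed molecules of the two sides; electronic energies in the gas phase are used throughout. For this step the calculation gives a reaction energy of 13.1 kcal/mol at B3LYP-D3(BJ)/def2-SVP and of 8.1 kcal/mol at B3LYP-D3(BJ)/def2-TZVP; the shift is -5.0 kcal/mol. For this class (224 counted steps), the same change of level shifts the reaction energy by -6.0 kcal/mol in the median, by -7.4 kcal/mol to -5.0 kcal/mol in eight of ten; not among those counted, this step lies at the upper end of that span. For a further step in this class, the reaction energy at B3LYP-D3(BJ)/def2-TZVP is estimated as the one at B3LYP-D3(BJ)/def2-SVP less 6.0 kcal/mol, with a margin of 1.4 kcal/mol (how far that span reaches from its median); what the margin covers is the shift's spread among the counted steps, not the error of either level. This step by the rule: 13.1 kcal/mol less 6.0 kcal/mol comes to 7.1 kcal/mol; the calculation at B3LYP-D3(BJ)/def2-TZVP has 8.1 kcal/mol, 1.0 kcal/mol away, inside the margin; if the 6.0 kcal/mol is left out, the gap comes to 5.0 kcal/mol.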